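`CC(C)O[C:5](=[O:8])[CH:1]=[C:2]=[O:6].[CH:9]#[CH:4]>>CC(C)O[c:5]1[o:8][cH:9][cH:4][c:2](=[O:6])[cH:1]1`

`CC(=O)OC[C:5](=[O:8])[CH:1]=[C:2]=[O:6].[CH:9]#[CH:4]>>CC(=O)OC[c:5]1[o:8][cH:9][cH:4][c:2](=[O:6])[cH:1]1`

One class holds both reactions shown: taken from left to right as drawn, either one is a [4+2] cycloaddition of an alpha-oxoketene with an alkyne to a 4H-pyran-4-one.

The isopropoxy member and the acetoxymethyl member share their reacting atoms. On the left-hand side of each stand two molecules. One is a chain in which the carbonyl carbon C5 carries O8 and is joined to C1, and C1 is joined to the ketene carbon C2, which carries O6. The other is the alkyne with carbons C9 and C4. On the right-hand side of each stands one molecule, a six-membered ring of O8, C9, C4, C2, C1 and C5, with O6 outside the ring on C2.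

Two bonds form: O8-C9 and C2-C4. No bond is gone altogether, since every pair of atoms joined on the left-hand side is still joined on the right-hand side. Written with localised bonds, the right-hand side has O8-C5 as a single bond where the left-hand side has a double bond, C5-C1 as a double bond where it has a single bond, C1-C2 as a single bond where it has a double bond, and C9-C4 as a double bond where it has a triple bond.

The one group that is changed stands on C5. In the isopropoxy member it is an isopropoxy group, bound through its oxygen; in the acetoxymethyl member it is an acetoxymethyl group, bound through its methylene carbon. On both sides of each reaction the group sits on C5, an atom whose bonds to O8 and C1 change, and next to O8, one end of a new bond.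

Two reaction energies within 1.0 kcal/mol of each other are too close to call; otherwise the more negative one is named as the lower; reactants and products keep the structures optimised at B3LYP-D3(BJ)/def2-SVP, where their harmonic frequencies are computed as well; both reaction energies are defined alike: the difference between the separate, relaxed molecules of the two sides, with the left-hand side subtracted; the four reaction energies are computed at B3LYP-D3(BJ)/def2-SVP for the gas phase; each free energy is that of ideal gases at 1 atm and 298.15 K; two molecules end as one in both reactions: translation and rotation are given up for vibration, a loss of entropy that the free energy counts and the electronic energy does not.

In electronic energy, -50.0 kcal/mol is computed as the reaction energy of the isopropoxy member, -61.4 kcal/mol as that of the acetoxymethyl member: the acetoxymethyl member is lower in reaction energy by 11.4 kcal/mol.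

Taken in free energy, the reaction energy is -32.6 kcal/mol in the isopropoxy member's case and -44.1 kcal/mol in the acetoxymethyl member's; the difference comes to 11.5 kcal/mol, and the lower value belongs to the acetoxymethyl member.

Subtracting the isopropoxy member's reaction energy from the acetoxymethyl member's gives the energy of a formal exchange: the acetoxymethyl member's reaction forwards, the isopropoxy member's backwards.

The step from electronic energy to free energy changes the reaction energy of the isopropoxy member by +17.4 kcal/mol and that of the acetoxymethyl member by +17.3 kcal/mol; the difference between the two changes by 0.1 kcal/mol, from -11.4 kcal/mol to -11.5 kcal/mol.

The count for this class covers 333 pairs built from 229 reactions: the median shift of a reaction energy is 18.8 kcal/mol in size, the median change of a difference 0.5 kcal/mol; eight in ten differences change by 1.1 kcal/mol or less; a lower member can be named in electronic energy in 217 pairs: in free energy the same member is lower in 201, the other in none, and the call is too close in 16; this pair was itself counted.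

Given a further pair from this class, take the difference as it stands in electronic energy and use that value in free energy: eight pairs out of ten stay within 1.1 kcal/mol; the ranking is kept in 201 of 217 ranked pairs; the 0.5 kcal/mol of a difference compares with 18.8 kcal/mol for a reaction energy on its own: at least double; what is measured is the change of the kind of energy, not the error of the harmonic treatment.

The rule, applied to this pair, misses by 0.1 kcal/mol, within the 1.1 kcal/mol allowed; in electronic energy as in free energy, the lower reaction energy belongs to the acetoxymethyl member.

How often such an estimate holds was counted on some computed cases of the class; for further cases it may hold less often.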